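Student: how close can somebody come to the barrier and the saddle-point geometry of this cycloaddition with nothing but the drawn structures?

Let us begin with what the forecaster could see, and what stayed hidden. It had the structures of both molecules and of the product, the list of bonds that change, and the method and medium for which an answer was asked. It had no energy, no length and no bond order from the calculation. The whole reaction is `C[CH:6]=[N+:1]=[N-:7].C1[CH:9]=[CH:4]1>>C[C@@H:6]1[N:1]=[N:7][C@H:4]2C[C@@H:9]12`. For names, partner A is `C[CH:6]=[N+:1]=[N-:7]`, which bears N1, C6 and N7, and partner B is `[CH:4]1=[CH:9]C1`, which bears C4 and C9.

Read the drawing yourself before anything else. C6 carries a methyl group and a hydrogen and is joined to N1, and N1 is joined to N7 at the end of the chain. C9 and C4 share the double bond of a three-membered ring. In the product C6-C9 forms and N7-C4 forms, so a five-membered ring closes onto the small ring. C9-C4 drops to a single bond, and C6-N1 drops to a single bond as well. The reacting atoms at the saddle point make a ring of five atoms.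

Now the forecaster's reasoning. The forecaster reasoned that the three-membered ring would be the deciding partner. It thought that turning the ring's double bond into two saturated carbons would release stored ring energy, and that part of this release should already be felt on the way up. The forecaster concluded that the barrier should lie below that of an ordinary alkene, and that the saddle point should come early, with long forming bonds. It thought the methyl group on C6 would push the barrier up somewhat. The forecaster argued that C6 would be the nucleophilic end and would bond more tightly than N7, so that C6-C9 should be the shorter of the two forming contacts.

That is the whole of what structures alone gave. We turn to the geometry of the optimised saddle point and take the carbon-carbon contact to start with. The optimised structure has C6-C9 measuring 2.29 Å at the transition state, against C6-C9 measuring 1.52 Å at the product end of the path. The blind forecast of 2.30 Å for C6-C9 at the transition state came out 0.01 Å too long, which counts as a hit.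

The other new contact joins nitrogen to carbon. Here the saddle point shows N7-C4 measuring 2.44 Å, and the same pair ends as N7-C4 measuring 1.46 Å at the product end of the path. On this second distance, the blind forecast of 2.45 Å for N7-C4 at the transition state came out 0.01 Å too long, which counts as a hit.

Lengths tell where the atoms are; bond orders tell how much bonding there is. One convention is needed for that: charges are IAO charges and bond orders are Wiberg bond orders in the IAO basis, at B3LYP-D3(BJ)/def2-SVP. With it in hand, C6-C9 stands at 27% of its change in bond order at the transition state, and N7-C4 stands at 20% of its change in bond order. For the pair as a whole, the two forming bonds have made 23% of their change in bond order on average. The bonds already present can be followed in the same way: the calculation finds a C9-C4 bond order of 1.65 and a C6-N1 bond order of 1.33. As for the position of the saddle point along the path, the blind forecast that the transition state would be early holds: the saddle point is early.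

What remains is the height of the climb, and an energy needs its convention too: unless something else is named, an energy here is an electronic energy at ωB97X-D/def2-TZVP on geometries from B3LYP-D3(BJ)/def2-SVP in the gas phase, and a barrier is counted from the separated molecules. It helps to see what the climb is made of at the level of the geometry, where the 11.4 kcal/mol of electronic energy to distort partner A, the 5.2 kcal/mol of electronic energy to distort partner B and the electronic interaction energy of -11.9 kcal/mol between them add up to the barrier of 4.7 kcal/mol in electronic energy above the separated molecules at B3LYP-D3(BJ)/def2-SVP in the gas phase. Between the two costs of bending, the electronic distortion energy of partner A at B3LYP-D3(BJ)/def2-SVP in the gas phase, 11.4 kcal/mol, is larger than that of partner B, 5.2 kcal/mol. At the far end of the path stands a reaction energy of -65.8 kcal/mol in electronic energy between the separate, relaxed molecules of the two sides at ωB97X-D/def2-TZVP//B3LYP-D3(BJ)/def2-SVP in the gas phase. For the climb itself the computed result is a barrier in electronic energy above the separated molecules at ωB97X-D/def2-TZVP//B3LYP-D3(BJ)/def2-SVP in the gas phase that comes to 9.3 kcal/mol. Against that number, the blind forecast of 12.0 kcal/mol for the barrier in electronic energy above the separated molecules at ωB97X-D/def2-TZVP//B3LYP-D3(BJ)/def2-SVP in the gas phase came out 2.7 kcal/mol too high.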